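What leaves, and at what cost? That is the first thought on seeing `CO[C@@H]1[C@H](C=O)[C@@:7]2(N(C)C(C)=O)[N:8]=[N:9][C@@H:3]1[N:4]=[N:1]2>>CO[C@@H]1[C@H](C=O)[C:7](N(C)C(C)=O)=[N:8][N:9]=[CH:3]1.[N:4]#[N:1]`. As drawn, from left to right, this step is a retro-Diels-Alder loss of dinitrogen from the bridged adduct of an azine and an alkene or allene.

Before any cost can be judged, the atoms have to be placed. C7 is bonded to N8 and N1, C3 to N9 and N4, and the two are also linked through two carbons, one bearing a methoxy group next to C3 and one bearing an aldehyde group next to C7. C7 also carries the amide nitrogen, and C3 carries a hydrogen. Two bonds break, C7-N1 and N4-C3, so N1 and N4 leave as dinitrogen. A six-membered ring stays behind, in which C7-N8 and C3-N9 each rise to a double bond and N9-N8 drops to a single bond.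

The forecaster reasoned that forming the very stable nitrogen triple bond would make the step strongly downhill, and it expected a low barrier from that. The forecaster argued that the two breaking bonds should differ. The lone pair of the amide nitrogen could feed into C7 as C7-N1 stretches, so that bond was expected to be clearly the longer at the transition state. With only a hydrogen on C3, N4-C3 should stretch only modestly. The forecaster concluded that so exothermic a step should reach its transition state with both bonds still relatively short. The forecaster pictured that point as early on the coordinate. It guessed a figure for the barrier and for each length.

Each of those claims needs its own test, and energy comes first: what does the step release, and what does it cost? Unless the sentence names something else, read every energy as electronic energy at ωB97M-V/def2-TZVP on geometries from B3LYP-D3(BJ)/def2-SVP in the gas phase and every barrier as measured from the reactant at its lowest located minimum. Between the two sides of the reaction stands a reaction energy of -40.6 kcal/mol in electronic energy between the separate, relaxed molecules of the two sides at ωB97M-V/def2-TZVP//B3LYP-D3(BJ)/def2-SVP in the gas phase. The price of getting there is a 10.0 kcal/mol barrier in electronic energy above the reactant at its lowest located minimum at ωB97M-V/def2-TZVP//B3LYP-D3(BJ)/def2-SVP in the gas phase. The blind forecast of 11.0 kcal/mol for the barrier in electronic energy above the reactant at its lowest located minimum at ωB97M-V/def2-TZVP//B3LYP-D3(BJ)/def2-SVP in the gas phase lies 1.0 kcal/mol over the calculated value and counts as a hit.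

A barrier says nothing yet about the geometry, so the next thing to ask is how far each breaking bond stretches. The optimised structures have C7-N1 at 1.49 Å at the reactant end of the path and C7-N1 at 1.85 Å at the transition state. The forecast of 2.05 Å for C7-N1 is 0.20 Å longer than the calculated value. The other bond goes from N4-C3 at 1.47 Å at the reactant end of the path to N4-C3 at 1.70 Å at the transition state. For this bond, the forecast of 1.70 Å for N4-C3 is exactly the calculated value and counts as a hit. Side by side, C7-N1 at the transition state, 1.85 Å, is longer than N4-C3, 1.70 Å.

Does the path pause anywhere on the way? The path runs in one stage.

Length alone leaves open how much of each bond survives at the saddle point. By bond order is meant the Wiberg bond order in the IAO basis, by charge the IAO charge, at B3LYP-D3(BJ)/def2-SVP. The calculation assigns a C7-N1 bond order of 0.53 at the transition state and an N4-C3 bond order of 0.66. Between the departing nitrogens it has an N1-N4 bond order of 2.29. Around the ring come a C7-N8 bond order of 1.23, a C3-N9 bond order of 1.22 and an N9-N8 bond order of 1.57.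

Has charge moved on the departing pair? On N1 the calculation has a charge of -0.10 e on N1 at the reactant end of the path, then a charge of -0.05 e on N1 at the transition state. On N4 stand a charge of -0.10 e on N4 at the reactant end of the path, then a charge of -0.04 e on N4 at the transition state.

One question remains: how far has each breaking bond come on its way to the product? C7-N1 has covered 44% of the way to its product bond order, and N4-C3 has covered 33% of the way to its product bond order. On average the two breaking bonds stand at 38% of their change in bond order. On the position of the saddle point, the blind forecast that the transition state would be early holds: the saddle point is early.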